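The forecaster had only the drawing to go on: the structures, the bonds that change, the level of theory, the medium and the question asked. It had no energy, no bond length and no bond order from the calculation. The step as drawn is `CNC(=O)[C:6](COC/[CH:5]=[CH:3]/[CH:8]=[CH2:9])=[CH2:4]>>CNC(=O)[C@@:6]12COC[C@@H:5]1[CH:3]=[CH:8][CH2:9][CH2:4]2`. The step drawn here, read from left to right, is an intramolecular Diels-Alder reaction.

Start with what the drawing itself shows. C6 carries three things: a secondary amide group with a methyl on its nitrogen, a double bond to the end carbon C4, and a methylene that leads through the ether oxygen and a second methylene to C5. C5 is the near end of a four-carbon chain, C5, C3, C8 and C9, with double bonds at C5-C3 and C8-C9. Two bonds form, C9-C4 and C5-C6. In the drawn product, C8-C3 rises to a double bond, while C9-C8, C3-C5 and C4-C6 each drop to a single bond. The product has a six-membered carbon ring fused to a five-membered ring that holds the oxygen.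

The forecaster reasoned that the amide group on C6 would make the unsubstituted end C4 the more electron-poor carbon. It expected C9 to be drawn toward C4 for that reason. The forecaster thought the tether should hold C5 and C6 close, but it thought the quaternary center forming at C6 would keep that bond longer. It concluded that C9-C4 should be the shorter forming bond at the transition state. The forecaster judged that both bonds would still be short of their final lengths at that point, and it pictured the transition state as central on the path. For the barrier, the forecaster argued that the amide group should help and that the tether should prepay the entropic cost. It reasoned that the unactivated diene, the short tether and the new quaternary carbon should push the other way.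

Now to the calculation. Its transition state is cis: the two atoms on the carbons of the ring-fusion bond that lie in neither ring stand on the same side of that bond. The carbonyl group on C6 is s-cis, its oxygen on the same side of its bond to C6 as the double bond C4-C6. This saddle point carries a single imaginary frequency of 434i cm-1. The path runs in one stage.

The next question is how high the step climbs. What follows is electronic energy at ωB97M-V/def2-TZVP on geometries from B3LYP-D3(BJ)/def2-SVP in the gas phase, with each barrier counted from the reactant at its lowest located minimum, wherever nothing else is named. The step has to get over a barrier that comes to 21.5 kcal/mol above the reactant at its lowest located minimum, in electronic energy at ωB97M-V/def2-TZVP//B3LYP-D3(BJ)/def2-SVP in the gas phase. The blind forecast of 23.0 kcal/mol for the barrier in electronic energy above the reactant at its lowest located minimum at ωB97M-V/def2-TZVP//B3LYP-D3(BJ)/def2-SVP in the gas phase came out 1.5 kcal/mol too high, which counts as a hit. Across the whole step the calculation has a -37.8 kcal/mol reaction energy between the reactant and the product, each at its lowest located minimum, in electronic energy at ωB97M-V/def2-TZVP//B3LYP-D3(BJ)/def2-SVP in the gas phase.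

Now the two new bonds, one at a time, beginning with the bond between the two end carbons. The optimised structure has C9-C4 measuring 2.15 Å at the transition state. The forecast of 2.15 Å for C9-C4 came out exactly right, which counts as a hit. For comparison, the path gives C9-C4 measuring 1.53 Å at the product end of the path.

The other new bond is the one on the tether side, which closes the ring holding the oxygen. Here the computed saddle point has C5-C6 measuring 2.38 Å at the transition state. The forecast of 2.30 Å for C5-C6 came out 0.08 Å too short, which counts as a hit. For comparison, the path gives C5-C6 measuring 1.58 Å at the product end of the path.

Distances are one measure, and bond orders are the next. The charges are IAO charges and the bond orders are of Wiberg's kind, in the IAO basis, at B3LYP-D3(BJ)/def2-SVP. The two new bonds appear as C9-C4 with a bond order of 0.41 at the transition state and C5-C6 with a bond order of 0.25. Along the carbon chain from C5 to C9, the transition state has C8-C3 with a bond order of 1.36, C9-C8 with a bond order of 1.48 and C3-C5 with a bond order of 1.53. The double bond on the amide-bearing carbon stands as C4-C6 with a bond order of 1.47.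

The motion across the saddle point involves both new bonds. C9-C4 makes up 68% of the stretching of the two forming bonds in the imaginary mode, and C5-C6 makes up 32% of the stretching of the two forming bonds in the imaginary mode.

How far has the step come at that point? C9-C4 stands at 41% of its change in bond order at the transition state, and C5-C6 stands at 26% of its change in bond order. The two forming bonds have made 33% of their change in bond order on average. The blind forecast that the transition state would be central does not hold: the transition state is early.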